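How does this step run, and how high is its barrier: `[C@@H]1(CC2=C(C)C(=O)N[C@@H]2C[C@]1(C)[CH:1]=[CH2:8])C(C(=O)OC)=C.[O-:7][N+:2]#[C:9]c1ccc(F)cc1>>C12C[C@H](C(=C)C(=O)OC)[C@]([C@@H:1]3[O:7][N:2]=[C:9](c4ccc(F)cc4)[CH2:8]3)(C)C[C@H]1NC(=O)C=2C`?

Begin with the bonds that have to be made: C8-C9 forms and C1-O7 forms. C8-C1 turns into a single bond, and C9-N2, a triple bond as drawn in the reactant, is a double bond in the product. The product carries a new five-membered ring. The reaction is a cycloaddition of a nitrile oxide to a terminal alkene.

Now look at what sits on those atoms. C8 is a methylene end, whereas C1 bears one hydrogen and is joined to a ring carbon that also bears a methyl group. C9 bears the fluorophenyl ring. The substrate has a second carbon-carbon double bond, next to the ester group, and in the product it stands as drawn.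

That leaves some open questions. How far has each new bond formed at the saddle point? Which partner gives up charge there? How high is the barrier, and where does the step finish? A neural network potential named OrbMol v2 gave the energies and coordinates. The potential imitates ωB97M-V/def2-TZVPD. A small network trained on similar steps at the potential's target DFT level corrected geometries and energies alike.

Take the geometry. The saddle point shows lengths of 2.20 Å for C8-C9 and 2.31 Å for C1-O7. Set beside them stand C8-C9 measuring 1.50 Å at the product end and C1-O7 measuring 1.45 Å at the path's end.

To judge the bonding, keep in mind that the charges and the Wiberg bond orders come from GFN2-xTB. Back at the transition state, the two new bonds show a bond order of 0.25 for C8-C9 at the transition state and a bond order of 0.17 for C1-O7. The alkene and the nitrile oxide contribute a bond order of 1.71 for C8-C1, a bond order of 2.07 for C9-N2 and a bond order of 1.38 for N2-O7.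

And the charge? The substrate has given up electron density at the saddle point, and the fluorophenyl nitrile oxide has taken up electron density at the transition state.

Now the energy. Counting starts at the complex of both partners, in gas-phase electronic energy. The calculation shows an activation barrier of 16.0 kcal/mol. As for where the step finishes, it comes out with a -47.8 kcal/mol reaction energy from the first minimum to the last. The start is one located arrangement of the partners, in one conformer, which need not be the lowest.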